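`CC[N+:6](=[CH2:1])[O-:4].FC(F)(F)OC[C:3]#[CH:9]>>CC[N:6]1[CH2:1][CH:9]=[C:3](COC(F)(F)F)[O:4]1`

`CC[N+:6](=[CH2:1])[O-:4].COCC[C:3]#[CH:9]>>CC[N:6]1[CH2:1][CH:9]=[C:3](CCOC)[O:4]1`

The two reactions drawn here belong to one class: read from left to right, each is a 1,3-dipolar cycloaddition of a nitrone to an alkyne.

One group separates the two structures: on the methylene carbon attached to C3, the trifluoromethoxy member carries a trifluoromethoxy group, bound through its oxygen, and the methoxymethyl member carries a methoxymethyl group, bound through its carbon. This methylene carbon stands next to C3, an atom that gains a bond, and lies between C3 and the changed group, which therefore sits neither on a reacting atom nor next to one. The other partner is the same nitrone in both members: N6, formally positive, bears an ethyl group, the oxygen O4, formally negative, and a double bond to the methylene carbon C1. Each alkyne is terminal, with a hydrogen on C9 and a triple bond from C9 to C3. In both reactions two bonds form, C1-C9 and O4-C3, and none breaks as drawn. C1-N6 drops to a single bond, and C9-C3 drops to a double bond. Each product is an uncharged ring of five atoms, running O4, N6, C1, C9, C3, with the ethyl group on N6 and the methylene carbon, bearing the changed group, on C3.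

The zero of both barriers is the separated molecules; one set of geometries, from B3LYP-D3(BJ)/def2-SVP, serves both levels; every barrier below is an electronic energy in the gas phase; gaps of 1.0 kcal/mol or less are left uncalled.

The trifluoromethoxy member comes to a barrier of 4.3 kcal/mol at B3LYP-D3(BJ)/def2-SVP, the methoxymethyl member to one of 8.9 kcal/mol; between the two lies a gap of 4.6 kcal/mol, the trifluoromethoxy member being the lower.

The trifluoromethoxy member's barrier stands at 9.5 kcal/mol and the methoxymethyl member's at 14.0 kcal/mol at ωB97M-V/def2-TZVP; between the two lies a gap of 4.5 kcal/mol, the trifluoromethoxy member being the lower.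

The change from B3LYP-D3(BJ)/def2-SVP to ωB97M-V/def2-TZVP moves the trifluoromethoxy member's barrier by +5.2 kcal/mol and the methoxymethyl member's by +5.1 kcal/mol; the gap, the methoxymethyl member's barrier less the trifluoromethoxy member's, goes from +4.6 kcal/mol to +4.5 kcal/mol: a move of 0.1 kcal/mol.

With 258 pairs of 264 reactions of this class counted, by size, the median move is 4.9 kcal/mol for a barrier and 0.5 kcal/mol for a gap, and eight gaps of ten move by 1.0 kcal/mol or less; of the 180 pairs whose gap is called at B3LYP-D3(BJ)/def2-SVP, the order is kept at ωB97M-V/def2-TZVP by 148, turned round by 1 and too close to call for 31; this pair is one of those counted.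

Should a further pair of this class come up, the gap at B3LYP-D3(BJ)/def2-SVP stands for the gap at ωB97M-V/def2-TZVP, give or take 1.0 kcal/mol in eight cases of ten; against a gap's 0.5 kcal/mol, a barrier's own median move is 4.9 kcal/mol: twice as much or more; what is counted is how the change of level carries through a pair, not the error of either level.

The gap of this pair moves by 0.1 kcal/mol, which lies within the 1.0 kcal/mol of eight in ten; the order of the two holds, with the trifluoromethoxy member the lower at B3LYP-D3(BJ)/def2-SVP as at ωB97M-V/def2-TZVP.

How often such an estimate holds was counted on some computed cases of the class; for further cases it may hold less often.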